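`CC(C)/[CH:7]=[S+:5]/[O-:9].C/[CH:8]=[CH:3]\CC#N`

Student: This one saddle point seems to carry many barriers, so which number is the barrier?

Tutor: Begin with the ring of five atoms in which the bonds change, C7, S5, O9, C3 and C8, and with the reaction as drawn: `CC(C)/[CH:7]=[S+:5]/[O-:9].C/[CH:8]=[CH:3]\CC#N>>CC(C)[C@H:7]1[S:5][O:9][C@H:3](CC#N)[C@@H:8]1C`. C7 carries the isopropyl group, C8 the methyl group and C3 the cyanomethyl group. Two bonds form, C7-C8 and O9-C3, and a ring closes. C7-S5 drops to a single bond, and C8-C3 drops to a single bond. The transition state is exo. The step drawn here, read from left to right, is a 1,3-dipolar cycloaddition of a sulfine (a thiocarbonyl oxide) to an alkene. This sulfine has two forms, and this step starts from the one with the larger group on carbon across from the oxygen; its barrier and reaction energy count from that form alone.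

Now the questions that belong to your own. How high is the saddle point above the two separate molecules? What does each further kind of energy do to that number? What do other levels of theory give on the same structures, and what does a solvent continuum do?

Before any number, the convention: energies are given in electronic energy at ωB97M-V/def2-TZVP//B3LYP-D3(BJ)/def2-SVP in the gas phase and a barrier is counted from the separated molecules, unless something else is named. On that footing, the calculation arrives at a barrier of 18.7 kcal/mol at ωB97M-V/def2-TZVP//B3LYP-D3(BJ)/def2-SVP in the gas phase, in electronic energy, above the separated molecules.

Now walk from one kind of energy to the next. With zero-point energy, the step has a barrier of 20.2 kcal/mol at ωB97M-V/def2-TZVP//B3LYP-D3(BJ)/def2-SVP in the gas phase, in electronic energy with zero-point energy, above the separated molecules. In enthalpy, it shows a barrier of 19.5 kcal/mol at ωB97M-V/def2-TZVP//B3LYP-D3(BJ)/def2-SVP in the gas phase, in enthalpy, above the separated molecules. Free energy comes next, with a barrier of 34.0 kcal/mol at ωB97M-V/def2-TZVP//B3LYP-D3(BJ)/def2-SVP in the gas phase, in free energy (harmonic, 1 atm), above the separated molecules.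

The vibrations can also be handled another way. The treatment of low modes after Grimme gives each vibration an entropy between that of a harmonic oscillator and that of a free rotor, nearer the rotor the softer the vibration, while zero-point energy and enthalpy stay harmonic. That treatment yields a barrier of 34.5 kcal/mol at ωB97M-V/def2-TZVP//B3LYP-D3(BJ)/def2-SVP in the gas phase, in free energy (low modes after Grimme, 1 atm), above the separated molecules.

The standard state is the remaining choice within free energy. With the other standard state, the step has a barrier of 32.1 kcal/mol at ωB97M-V/def2-TZVP//B3LYP-D3(BJ)/def2-SVP in the gas phase, in free energy (harmonic, 1 M), above the separated molecules. The low-mode treatment at that standard state yields a barrier of 32.6 kcal/mol at ωB97M-V/def2-TZVP//B3LYP-D3(BJ)/def2-SVP in the gas phase, in free energy (low modes after Grimme, 1 M), above the separated molecules.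

Now the method changes, and the geometries stay. Level after level on the same structures (the saddle point and the minima on both sides, from B3LYP-D3(BJ)/def2-SVP), the barrier in electronic energy above the separated molecules in the gas phase reads 7.3 kcal/mol at B3LYP-D3(BJ)/def2-SVP, 18.7 kcal/mol at B3LYP/6-31G(d), 12.3 kcal/mol at ωB97X-D/def2-SVP and 18.7 kcal/mol at ωB97M-V/def2-TZVP. Each of the other levels can also be set against the level of the geometries. With B3LYP-D3(BJ)/def2-SVP as the reference, B3LYP/6-31G(d)//B3LYP-D3(BJ)/def2-SVP gives a barrier, counted from the separated molecules, that is 11.4 kcal/mol higher, in electronic energy in the gas phase. Beside it, with B3LYP-D3(BJ)/def2-SVP as the reference, ωB97X-D/def2-SVP//B3LYP-D3(BJ)/def2-SVP gives a barrier, counted from the separated molecules, that is 5.0 kcal/mol higher, in electronic energy in the gas phase.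

What remains is the medium, with two continuum models for each of two solvents. Take the first solvent: at B3LYP-D3(BJ)/def2-SVP, in electronic energy, a conductor-like polarizable continuum model of toluene in place of the gas phase raises the barrier, counted from the separated molecules, by 1.7 kcal/mol. With its second model, at B3LYP-D3(BJ)/def2-SVP, in electronic energy, the SMD (solvation model based on density) continuum model of toluene in place of the gas phase raises the barrier, counted from the separated molecules, by 2.4 kcal/mol. Then the second solvent: at B3LYP-D3(BJ)/def2-SVP, in electronic energy, a conductor-like polarizable continuum model of acetonitrile in place of the gas phase raises the barrier, counted from the separated molecules, by 3.2 kcal/mol. With its second model, at B3LYP-D3(BJ)/def2-SVP, in electronic energy, the SMD (solvation model based on density) continuum model of acetonitrile in place of the gas phase raises the barrier, counted from the separated molecules, by 3.1 kcal/mol.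

Where does the step lead? It ends in the ring `CC(C)[C@H]1SO[C@H](CC#N)[C@@H]1C`. The path shows a reaction energy of -37.9 kcal/mol at B3LYP-D3(BJ)/def2-SVP in the gas phase, in electronic energy, between the minima at the two ends of the path. The same path has a reaction energy of -32.6 kcal/mol at ωB97M-V/def2-TZVP//B3LYP-D3(BJ)/def2-SVP in the gas phase, in electronic energy, between the minima at the two ends of the path.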